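On seeing `C=[CH:1][O:3][NH:6][CH2:7]O`, the forecaster thought of a cyclic hydrogen shift joined to a fragmentation. As drawn, C1 is the vinyl carbon bonded to O3, O3 is bonded to N6, and N6 to C7, which carries a hydroxyl group and H7. In the step C7-H7 breaks, C1-H7 forms and C1-O3 breaks, so that `C=C` leaves and `[H]/[O+]=[CH:7]\[NH:6][O-:3]` remains. That fragment is drawn with a positive formal charge on the former hydroxyl oxygen and a negative formal charge on O3.

The forecaster reasoned that H7 would have to travel inside a small ring made of itself, C7, N6, O3 and C1. It thought that such a ring would force a bent arrangement of carbon, hydrogen and carbon, and that this should make the climb costly. The forecaster judged the electronic help to be weak. The hydroxyl group on C7 was expected to feed electrons toward C7 as H7 departs, while O3 should keep the electrons of its bond to C1. The forecaster concluded that the remaining fragment would be charge-separated, and that without a surrounding medium it should lie above the reactant in energy. The release of the alkene was expected to repay only a part of that cost. The forecaster inferred that the transition state should look like the products, with a late position on the path. H7 was expected to sit close to C1 there, and its bond to C7 should be the more stretched of the two. A high barrier was expected, because the forecaster assumed that both the small ring and the charge-separated product would add to it.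

The geometry of the saddle point comes before any energy. The departing hydrogen starts with C7-H7 at 1.10 Å at the reactant end of the path. For the new bond to the vinyl carbon, the optimised structure has C1-H7 at 1.26 Å at the transition state, against C1-H7 at 1.10 Å at the product end of the path. The blind forecast of 1.32 Å for C1-H7 at the transition state was 0.06 Å too long, which counts as a hit. The bond that gives up the hydrogen appears with C7-H7 at 1.57 Å. On this second distance, the forecast of 1.45 Å for C7-H7 was 0.12 Å too short, which counts as a hit. The carbon-oxygen bond to the vinyl group goes from C1-O3 at 1.36 Å at the reactant end of the path to C1-O3 at 1.73 Å at the transition state.

Lengths alone leave open how much bonding remains, and for this question the charges are IAO charges and the bond orders are of Wiberg's kind, in the IAO basis, at B3LYP-D3(BJ)/def2-SVP. The analysis assigns a bond order of 0.62 for C1-H7 at the transition state and a bond order of 0.31 for C7-H7. For the two breaking bonds, the bond order of C1-O3 at the transition state, 0.58, is larger than that of C7-H7, 0.31. The link between C7 and N6 is drawn single on both sides, and it carries a bond order of 1.19 for C7-N6 at the transition state. Expressed as progress, C1-H7 stands at 65% of its change in bond order, and C7-H7 stands at 66% of its change in bond order. For the bond to oxygen, C1-O3 stands at 47% of its change in bond order. At the transition state, C1-O3 is less advanced than C1-H7. The charges describe where the electrons go: O3 has a charge of -0.25 e on O3 at the reactant end of the path and a charge of -0.35 e on O3 at the transition state. The carbon that receives the hydrogen has a charge of 0.06 e on C1 at the reactant end of the path and a charge of -0.09 e on C1 at the transition state. In the calculation the path has a single stage, and on average the three forming and breaking bonds stand at 60% of their change in bond order at the transition state. As to where the saddle point lies, the blind forecast that the transition state would be late does not hold: the saddle point is central.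

The remaining question is the height of the climb. For the energies, what follows is electronic energy at ωB97M-V/def2-TZVP on geometries from B3LYP-D3(BJ)/def2-SVP in the gas phase wherever nothing else is named, with each barrier counted from the minimum at the reactant end of the path. Between reactant and the product pair the calculation finds a reaction energy in electronic energy between the minima at the two ends of the path at ωB97M-V/def2-TZVP//B3LYP-D3(BJ)/def2-SVP in the gas phase that comes to 21.0 kcal/mol. The step has a barrier of 70.0 kcal/mol in electronic energy above the minimum at the reactant end of the path at ωB97M-V/def2-TZVP//B3LYP-D3(BJ)/def2-SVP in the gas phase. The blind forecast of 52.0 kcal/mol for the barrier in electronic energy above the minimum at the reactant end of the path at ωB97M-V/def2-TZVP//B3LYP-D3(BJ)/def2-SVP in the gas phase was 18.0 kcal/mol too low.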